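What can be said before any number is known? Start from the drawing of one member: `CO/[CH:7]=[CH:9]\[CH:8]=[CH2:2].C[C:6]#[C:4]C#N>>CO[C@H:7]1[CH:9]=[CH:8][CH2:2][C:4](C#N)=[C:6]1C`. C7, one end of the diene, bears the methoxy group through its oxygen atom. C2, the other end, is a bare methylene end. On the alkyne, C4 bears the cyano group and C6 bears a methyl group. Two bonds form, C2-C4 and C7-C6, and the reacting atoms make up a ring of six atoms at the transition state. C8-C9, the link between the two drawn double bonds of the diene, rises to a double bond. C2-C8 and C9-C7 each drop to a single bond. C4-C6 is drawn triple in the alkyne and double in the product, `CO[C@H]1C=CCC(C#N)=C1C`.

What differs from member to member? The alkyne `CC#CC#N` is the same in all four, and the only position that varies is C7. The methoxy member starts from `[CH2:2]=[CH:8]/[CH:9]=[CH:7]\OC`, the acetoxy member from `[CH2:2]=[CH:8]/[CH:9]=[CH:7]\OC(C)=O`, the cyano member from `[CH2:2]=[CH:8]/[CH:9]=[CH:7]\C#N` and the chloro member from `[CH2:2]=[CH:8]/[CH:9]=[CH:7]\Cl`. Sorted by the atom attached to C7, they fall into three sets: oxygen in the methoxy and acetoxy members, carbon in the cyano member, chlorine in the chloro member. The two oxygen groups differ one bond away, where the methoxy oxygen bears a methyl group and the acetoxy oxygen bears an acyl carbon with its own carbonyl. In every member the varied group sits directly on a reacting atom. So the open question is what this one position does to the climb.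

What could be argued from the drawings alone? The forecaster reasoned that the diene would supply the electrons and that the alkyne would accept them. The forecaster thought that the cyano group on C4 would make the alkyne poor in electrons. A group that pushes electron density into the diene should narrow the gap between its filled frontier orbital and the empty orbital of the alkyne. That narrower gap should bring the barrier down. The forecaster judged that methoxy would be the strongest donor here. It reasoned that an oxygen lone pair would be in direct conjugation with C7. The acetoxy group should donate less. The forecaster argued that its lone pair would be shared with the ester carbonyl. Chlorine should be a poorer donor still. The forecaster reasoned that the cyano group would withdraw electrons outright and that it would give the highest barrier. The forecaster concluded that the barriers would rise from methoxy through acetoxy and chloro to cyano.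

A sceptic wants that ranking tested against numbers of one kind, counted from one place. Which energies are being compared? Here the level is ωB97M-V/def2-TZVP//B3LYP-D3(BJ)/def2-SVP in the gas phase, energies are told in electronic energy and a barrier is measured from the separated molecules, save where something else is named.

Now the four climbs. The blind forecast that the barriers would rise in the order the methoxy member, the acetoxy member, the chloro member and the cyano member does not hold: in rising order of the barrier in electronic energy above the separated molecules at ωB97M-V/def2-TZVP//B3LYP-D3(BJ)/def2-SVP in the gas phase: the acetoxy member, 25.2 kcal/mol, and the methoxy member, 25.3 kcal/mol, about the same; the cyano member, 26.5 kcal/mol; the chloro member, 28.9 kcal/mol. How wide is the field that any other quantity has to account for? The four members cover a range of 3.7 kcal/mol between the lowest and the highest value of the barrier in electronic energy above the separated molecules at ωB97M-V/def2-TZVP//B3LYP-D3(BJ)/def2-SVP in the gas phase in the series.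

A barrier names no companion by itself, so each candidate has to be tested on its own, one at a time. The first candidate is the reaction energy. In rising order of the reaction energy in electronic energy between the separate, relaxed molecules of the two sides at ωB97M-V/def2-TZVP//B3LYP-D3(BJ)/def2-SVP in the gas phase: the chloro member, -63.3 kcal/mol, and the acetoxy member, -63.1 kcal/mol, about the same; the methoxy member, -59.6 kcal/mol; the cyano member, -58.5 kcal/mol. Does the reaction energy go along with the barrier here?

Among the four members, in two of the four pairs that differ in both, the lower barrier in electronic energy above the separated molecules at ωB97M-V/def2-TZVP//B3LYP-D3(BJ)/def2-SVP in the gas phase goes with the lower reaction energy between the separate, relaxed molecules of the two sides, in the other two with the higher: the two do not go one way together; in one further pair the barrier differs though the reaction energy does not.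

The next place to look is the transition state itself. Before any atom is read there, the measures need fixing: the charges are IAO charges and the bond orders are of Wiberg's kind, in the IAO basis, at B3LYP-D3(BJ)/def2-SVP. Where on the path does the saddle point stand? The transition state is early in all four members. Which distances stand behind that statement? Take the bond that forms at the varied position. In rising order of the length of C7-C6 at the transition state: the acetoxy member, 2.19 Å, and the chloro member, 2.22 Å, and the methoxy member, 2.22 Å, about the same; the cyano member, 2.32 Å. The other forming bond has to be read member by member. The optimised structures show a C2-C4 distance of 2.35 Å at the transition state of the methoxy member, then a C2-C4 distance of 2.37 Å at the transition state of the acetoxy member and a C2-C4 distance of 2.39 Å at the transition state of the chloro member. The remaining member needs both of its bonds set side by side. C2-C4 at the transition state of the cyano member, 2.27 Å, is shorter than C7-C6, 2.32 Å. The cyano member has one fact of its own to add: at the transition state of the cyano member, C2-C4 and C7-C6 are about equally far along. Does the C2-C4 distance go along with the barrier here?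

Among the four members, in two of the four pairs that differ in both, the lower barrier in electronic energy above the separated molecules at ωB97M-V/def2-TZVP//B3LYP-D3(BJ)/def2-SVP in the gas phase goes with the shorter C2-C4 distance at the transition state, in the other two with the longer: the two do not go one way together; in one further pair the barrier differs though that distance does not.

The next thing to read is the charge on the atom that carries the varied group. With oxygen attached to C7, the calculation has a charge of 0.09 e on C7 at the transition state of the methoxy member and a charge of 0.07 e on C7 at the transition state of the acetoxy member. With chlorine and with the cyano carbon attached to the same atom, it has a charge of -0.13 e on C7 at the transition state of the chloro member and a charge of -0.18 e on C7 at the transition state of the cyano member. Does the charge on C7 go along with the barrier here?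

Among the four members, in four of the five pairs that differ in both, the lower barrier in electronic energy above the separated molecules at ωB97M-V/def2-TZVP//B3LYP-D3(BJ)/def2-SVP in the gas phase goes with the more positive charge on C7 at the transition state, in the other one with the more negative.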